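`COC(OC)[CH2:4][OH:5].C/[CH:6]=[N:2]/C>>COC(OC)[CH:4]=[O:5].C[CH2:6][NH:2]C`

`Fc1ccccc1[CH2:4][OH:5].C/[CH:6]=[N:2]/C>>Fc1ccccc1[CH:4]=[O:5].C[CH2:6][NH:2]C`

The pair shown is made of two reactions of a single class: from left to right as drawn, an uncatalysed transfer of two hydrogens from an alcohol to an imine each time.

Same in both: the imine on the left-hand side, with C6 double-bonded to N2 and a methyl group on each of those two atoms, and the same set of bond changes. The left-hand side of each reaction pairs that imine with a primary alcohol, where O5 carries H5 and C4 carries H4. The right-hand side holds an aldehyde and a secondary amine. New on the right: H4-C6 and H5-N2. Gone on the right: H4-C4 and O5-H5. C4-O5 rises to a double bond, and C6-N2 drops to a single bond. The one group that changes is the substituent on C4. In the dimethoxymethyl member, it is attached through its central carbon, which bears two methoxy groups. In the 2-fluorophenyl member, a ring carbon is bonded straight to C4, and the fluorine stands on the neighbouring ring carbon. On the left-hand side C4 is the alcohol carbon and on the right-hand side the aldehyde carbon; on both sides the group sits directly on C4, an atom whose bonds change.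

Lower means further towards the negative; at 1.0 kcal/mol or less apart, two reaction energies are too close to call; the four reaction energies are computed at B3LYP-D3(BJ)/def2-SVP for the gas phase; the four numbers rest on the structures optimised at B3LYP-D3(BJ)/def2-SVP, on which the harmonic frequencies are computed at the same level; a reaction energy is, for both members, the difference between the separate, relaxed molecules of the two sides, left-hand side subtracted from right-hand side; each free energy is that of ideal gases at 1 atm and 298.15 K.

The dimethoxymethyl member's reaction energy in electronic energy amounts to 1.4 kcal/mol, the 2-fluorophenyl member's to -7.5 kcal/mol; the 2-fluorophenyl member's reaction energy is the lower of the two, by 8.9 kcal/mol.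

The reaction energies in free energy are 0.8 kcal/mol (the dimethoxymethyl member) and -6.6 kcal/mol (the 2-fluorophenyl member): a difference of 7.4 kcal/mol, and the 2-fluorophenyl member lies lower.

The difference, the 2-fluorophenyl member's reaction energy less the dimethoxymethyl member's, is what a formal exchange would cost or give: the 2-fluorophenyl member's reaction forwards together with the dimethoxymethyl member's backwards.

From electronic energy to free energy, -0.6 kcal/mol is the shift of the dimethoxymethyl member's reaction energy and +0.9 kcal/mol that of the 2-fluorophenyl member's: the difference goes from -8.9 kcal/mol to -7.4 kcal/mol, a change of 1.5 kcal/mol.

The count for this class covers 133 pairs built from 123 reactions: 0.3 kcal/mol is the median size of a difference's change, 0.5 kcal/mol that of a reaction energy's shift; in eight pairs out of ten the change is 0.8 kcal/mol or less; 91 pairs can be ranked in electronic energy, and in free energy the ranking is unchanged in 87, reversed in none and lost, as too close, in 4; this pair was itself counted.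

On a further pair from this class, the difference in electronic energy serves as the estimate in free energy, to within 0.8 kcal/mol eight times out of ten; of the 91 ranked pairs the ranking survives in 87; one reaction energy alone shifts by 0.5 kcal/mol in the median, more than the 0.3 kcal/mol of a difference but short of double; the 0.8 kcal/mol reflects how the differences scatter, not how accurate the harmonic treatment is.

In this pair the difference changes by 1.5 kcal/mol, outside the rule's 0.8 kcal/mol; and the 2-fluorophenyl member keeps the lower reaction energy from electronic energy to free energy.

How often such an estimate holds was counted on some computed cases of the class; for further cases it may hold less often.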